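Note to self, start with the bonds in `CC[N+:6](=[CH2:2])[O-:4].c1cc([C:5]#[CH:9])co1>>CC[N:6]1[CH2:2][CH:9]=[C:5](c2ccoc2)[O:4]1`: C2-C9 forms and O4-C5 forms. Nothing is drawn as breaking outright. C2-N6 drops to a single bond, and C9-C5 goes from triple to double. The ring that closes holds five atoms: N6, C2, C9, C5 and O4. The ethyl group stays on N6 and the furan ring stays on C5. The step drawn here, read from left to right, is a 1,3-dipolar cycloaddition of a nitrone to an alkyne.

What I want pinned down is what "the barrier" means for this one saddle point. Which kind of energy do I quote? Which zero do I count from? How far apart do the candidates lie?

Before any energy, the setting, unless another is named: electronic energy, ωB97M-V/def2-TZVP//B3LYP-D3(BJ)/def2-SVP, the gas phase, with a barrier measured from the separated molecules. Start with the bare number: the calculation finds a barrier that comes to 11.7 kcal/mol in electronic energy above the separated molecules at ωB97M-V/def2-TZVP//B3LYP-D3(BJ)/def2-SVP in the gas phase.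

Now walk through the kinds of energy one at a time, with the same saddle point and the same separated molecules. Zero-point energy comes next, with a barrier that comes to 12.8 kcal/mol in electronic energy with zero-point energy above the separated molecules at ωB97M-V/def2-TZVP//B3LYP-D3(BJ)/def2-SVP in the gas phase. Enthalpy brings a barrier that comes to 12.4 kcal/mol in enthalpy above the separated molecules at ωB97M-V/def2-TZVP//B3LYP-D3(BJ)/def2-SVP in the gas phase.

The free energy of activation is the difference in free energy between the saddle point and the reactants in their standard state, the quantity that enters the rate constant in transition-state theory. The harmonic treatment gives a barrier that comes to 25.4 kcal/mol in free energy (harmonic, 1 atm) above the separated molecules at ωB97M-V/def2-TZVP//B3LYP-D3(BJ)/def2-SVP in the gas phase. Handling the low modes after Grimme gives a barrier that comes to 26.1 kcal/mol in free energy (low modes after Grimme, 1 atm) above the separated molecules at ωB97M-V/def2-TZVP//B3LYP-D3(BJ)/def2-SVP in the gas phase. The standard state is the remaining switch, with a barrier that comes to 23.5 kcal/mol in free energy (harmonic, 1 M) above the separated molecules at ωB97M-V/def2-TZVP//B3LYP-D3(BJ)/def2-SVP in the gas phase. The same switch on the Grimme treatment brings a barrier that comes to 24.2 kcal/mol in free energy (low modes after Grimme, 1 M) above the separated molecules at ωB97M-V/def2-TZVP//B3LYP-D3(BJ)/def2-SVP in the gas phase.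

That covers the kind of energy. From where is the count made? The separated molecules are one zero. The two partners can also meet in a complex at the reactant end of the path, and that minimum is a zero of its own. That zero carries a barrier that comes to 18.1 kcal/mol in electronic energy above the complex of the two partners at ωB97M-V/def2-TZVP//B3LYP-D3(BJ)/def2-SVP in the gas phase. On the free-energy side it carries a barrier that comes to 20.8 kcal/mol in free energy (harmonic, 1 atm) above the complex of the two partners at ωB97M-V/def2-TZVP//B3LYP-D3(BJ)/def2-SVP in the gas phase. Counted from the complex of the two partners the barrier in electronic energy at B3LYP-D3(BJ)/def2-SVP in the gas phase is 8.8 kcal/mol higher than counted from the separated molecules. Keep basis-set superposition in mind: with a double-zeta basis, partners that sit close use each other's basis functions, so the complex and the saddle point both come out a few kcal/mol too low relative to the separated molecules.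

Last, where the step leads: the ring `CCN1CC=C(c2ccoc2)O1`. The step shows a reaction energy that comes to -44.7 kcal/mol in electronic energy between the minima at the two ends of the path at ωB97M-V/def2-TZVP//B3LYP-D3(BJ)/def2-SVP in the gas phase. It also shows a reaction energy that comes to -41.8 kcal/mol in electronic energy between the minima at the two ends of the path at B3LYP-D3(BJ)/def2-SVP in the gas phase.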